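On seeing the two structures, the forecaster thought of one cyclic exchange in which all the changing bonds would move in a single event. What can be read from the drawings is this. One molecule, `C[CH:3]1[CH2:7][N:5]1C`, is a three-membered ring made of N5, C7 and C3, with a methyl group on the nitrogen and another on C3. The other, `[CH2:8]=[O:4]`, holds only the carbonyl pair O4 and C8. In the product, `C/[CH:3]=[CH:7]\[N:5](C)[O:4][CH3:8]`, the small ring is gone. C8-H7 forms and N5-O4 forms, while C7-H7 breaks and N5-C3 breaks. C7-C3 rises to a double bond, and C8-O4 drops to a single bond. For the names used below, partner A is `C[CH:3]1[CH2:7][N:5]1C`, which bears H7, C3, N5 and C7, and partner B is `[CH2:8]=[O:4]`, which bears O4 and C8.

The forecaster reasoned that a hydrogen passing from C7 to the carbonyl carbon would by itself be an easy motion. It expected the need to couple that motion to the cleavage of a ring bond to nitrogen to make the climb costlier than that of a plain ene-type transfer. The forecaster argued that four bonds changing at once would normally go with a demanding step, and it guessed its barrier on that ground. As to geometry, the forecaster pictured the hydrogen roughly midway between its two carbons, so that C7-H7 should be stretched accordingly. The forecaster thought that N5-C3 would be considerably elongated, since the ring should be largely open before the alkene could take shape. With breaking and forming expected to be comparably advanced, the transition state should lie in the central region of the path.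

The optimised saddle point joins the reacting atoms in a ring of six, and the path runs in one stage. Its vibrational analysis shows a single imaginary frequency of 1207i cm-1. Within that mode, of the stretching of the four forming and breaking bonds in the imaginary mode, C8-H7 makes up 52%, and of the stretching of the four forming and breaking bonds in the imaginary mode, C7-H7 makes up 46%. The hydrogen's old bond is the natural place to begin with the lengths. The calculation starts from C7-H7 at 1.10 Å at the reactant end of the path and arrives at C7-H7 at 1.35 Å at the transition state. On this distance, the forecast of 1.35 Å for C7-H7 was exactly right, which counts as a hit. The ring bond to nitrogen comes next: the path has N5-C3 at 1.45 Å at the reactant end of the path, and the saddle point has N5-C3 at 2.13 Å at the transition state. The forecast of 2.05 Å for N5-C3 was 0.08 Å too short, which counts as a hit. The two new contacts at the same geometry are C8-H7 at 1.41 Å and N5-O4 at 1.96 Å.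

Lengths of different kinds of bond are awkward to set side by side, and bond orders offer a common scale. Here the bond orders are of Wiberg's kind, in the IAO basis and the charges are IAO charges, at B3LYP-D3(BJ)/def2-SVP. For the two breaking bonds, C7-H7 has made 49% of its change in bond order at the transition state, and N5-C3 has made 64% of its change in bond order. For the two forming bonds, C8-H7 has made 45% of its change in bond order, and N5-O4 has made 39% of its change in bond order. In the hydrogen transfer itself, at the transition state, C7-H7 and C8-H7 are about equally far along; around the nitrogen, at the transition state, N5-C3 is further along than N5-O4. Over the whole set, on average the four forming and breaking bonds stand at 49% of their change in bond order at the transition state. Regarding the place of the saddle point on the path, the blind forecast that the transition state would be central holds: the transition state is central. The same analysis follows the electrons between the molecules: partner A has given up 0.29 e of charge at the transition state.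

There remains the height of the climb. A convention is needed for it: unless something else is named, an energy here is an electronic energy at ωB97M-V/def2-TZVP on geometries from B3LYP-D3(BJ)/def2-SVP in the gas phase, and a barrier is counted from the separated molecules. A decomposition is available at the level of the geometry, where the 76.0 kcal/mol of electronic energy to distort partner A, the 11.2 kcal/mol of electronic energy to distort partner B and the electronic interaction energy of -21.1 kcal/mol between them add up to the barrier of 66.1 kcal/mol in electronic energy above the separated molecules at B3LYP-D3(BJ)/def2-SVP in the gas phase. Between the two deformations, the electronic distortion energy of partner B at B3LYP-D3(BJ)/def2-SVP in the gas phase, 11.2 kcal/mol, is smaller than that of partner A, 76.0 kcal/mol. With the energy refined on the same geometry, the calculation yields a barrier of 78.2 kcal/mol in electronic energy above the separated molecules at ωB97M-V/def2-TZVP//B3LYP-D3(BJ)/def2-SVP in the gas phase. As for the height, the blind forecast of 38.0 kcal/mol for the barrier in electronic energy above the separated molecules at ωB97M-V/def2-TZVP//B3LYP-D3(BJ)/def2-SVP in the gas phase was 40.2 kcal/mol too low.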